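The forecaster saw the structures, the bonds that change, the level and the medium, and it saw none of the numbers that follow. The step as drawn is `C[C@@H:5](c1ccoc1)[OH:3].C[N:6]=[CH2:9]>>C[C:5](c1ccoc1)=[O:3].C[NH:6][CH3:9]`. The step drawn here, read from left to right, is an uncatalysed transfer of two hydrogens from an alcohol to an imine. Partner A is `C[C@H:5]([OH:3])c1ccoc1`, which bears O3, H3, H5 and C5, and partner B is `[CH2:9]=[N:6]C`, which bears N6 and C9.

What must change can be read off the drawing. H5 leaves C5 and ends on C9, and H3 leaves O3 and ends on N6. H5-C5 and O3-H3 break, while H5-C9 and H3-N6 form. C5-O3 rises to a double bond in the ketone, and C9-N6 drops to a single bond in the amine.

How high should the climb be? The forecaster reasoned that the methyl group and the furan ring on C5 would donate electron density to that centre as H5 departs. That donation should ease the step. The forecaster judged that stretching a strong carbon-hydrogen bond and an oxygen-hydrogen bond at once would still have to be paid for. It guessed a figure for the barrier by weighing these two things.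

What should the transition state look like? The forecaster judged the whole reaction to be slightly downhill, so the transition state should stand roughly midway along the path. The forecaster concluded that the transition state would be central. It reasoned that the hydride half would be the more demanding one. It expected H5-C5 to be stretched appreciably. It expected O3-H3 to be less advanced, with H3 still closer to O3 than to N6. It guessed a length for each of the two.

How high is the barrier in the calculation? Unless the sentence names something else, read every energy as free energy (low modes after Grimme, 1 atm) at ωB97M-V/def2-TZVP on geometries from B3LYP-D3(BJ)/def2-SVP in the gas phase and every barrier as measured from the complex of the two partners. A first measure of the climb is a barrier of 16.1 kcal/mol above the separated molecules, in electronic energy at B3LYP-D3(BJ)/def2-SVP in the gas phase. The computed height of the step is a barrier of 33.9 kcal/mol above the complex of the two partners, in free energy (low modes after Grimme, 1 atm) at ωB97M-V/def2-TZVP//B3LYP-D3(BJ)/def2-SVP in the gas phase. The blind forecast of 31.0 kcal/mol for the barrier in free energy (low modes after Grimme, 1 atm) above the complex of the two partners at ωB97M-V/def2-TZVP//B3LYP-D3(BJ)/def2-SVP in the gas phase lies 2.9 kcal/mol under the calculated value.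

What does reshaping the partners cost? The electronic distortion energy of partner B at B3LYP-D3(BJ)/def2-SVP in the gas phase, 8.2 kcal/mol, is smaller than that of partner A, 52.2 kcal/mol. Set against both stands an electronic interaction energy of -44.2 kcal/mol between the two distorted partners at the transition state at B3LYP-D3(BJ)/def2-SVP in the gas phase.

How do the two departing hydrogens stand to their old atoms? At C5, the path has an H5-C5 distance of 1.11 Å at the reactant end of the path and an H5-C5 distance of 1.28 Å at the transition state. The forecast of 1.38 Å for H5-C5 is 0.10 Å longer than the calculated value and counts as a hit. At O3, the optimised structures have an O3-H3 distance of 0.98 Å at the reactant end of the path and an O3-H3 distance of 1.30 Å at the transition state. The forecast of 1.20 Å for O3-H3 is 0.10 Å shorter than the calculated value and counts as a hit.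

And how do they stand to their new atoms? The saddle point shows an H5-C9 distance of 1.51 Å and an H3-N6 distance of 1.18 Å. The path ends with an H5-C9 distance of 1.12 Å at the product end of the path and an H3-N6 distance of 1.02 Å.

One convention comes before the final question: bond orders are Wiberg bond orders in the IAO basis and charges are IAO charges, at B3LYP-D3(BJ)/def2-SVP. How far has each bond come by the transition state? The carbon-oxygen and carbon-nitrogen bonds show C5-O3 with a bond order of 1.24 at the transition state and C9-N6 with a bond order of 1.46. For the breaking bonds, H5-C5 stands at 38% of its change in bond order, and O3-H3 stands at 56% of its change in bond order. The forecast that O3-H3 would be less advanced, with H3 still closer to O3 than to N6, does not hold. For the forming bonds, H5-C9 stands at 36% of its change in bond order, and H3-N6 stands at 55% of its change in bond order. The four forming and breaking bonds have made 47% of their change in bond order on average. The blind forecast that the transition state would be central holds: this is a central transition state.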